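Student: The calculation on this step offers several numbers for the barrier, so which of them is "the barrier"?

Tutor: Let us start with the structures as drawn: `C[C:8]1=[C:7](c2ccc(Br)cc2)[CH2:1][C:3](=O)[O:5][CH2:9]1>>C[C:8]([C:7](c1ccc(Br)cc1)=[CH2:1])=[CH2:9].O=[C:3]=[O:5]`. The reactant is a six-membered ring that contains an ester group. In that ester group, C3 is the carbonyl carbon and O5 is the ring oxygen. C1 is a methylene between C3 and C7, and C9 is a methylene between O5 and C8. The ring double bond joins C7 and C8, where C7 carries the bromophenyl ring and C8 carries a methyl group. On the right of the arrow stand a diene with methylene ends at C1 and C9, and carbon dioxide, which holds C3 and O5.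

As drawn, from left to right, this step is a retro-hetero-Diels-Alder loss of carbon dioxide from a 3,6-dihydro-2-pyranone to a diene.

Now read the changes off the drawing. C1-C3 breaks, and C9-O5 breaks. O5-C3 rises to a double bond. C1-C7 rises to a double bond, C8-C9 rises to a double bond, and C7-C8 drops to a single bond.

That leaves the open questions. How high is the saddle point that separates the two sides? How does that height read in each kind of energy? And where does the step end?

To speak of height at all, we need a convention: unless something else is named, an energy here is an electronic energy at ωB97M-V/def2-TZVP on geometries from B3LYP-D3(BJ)/def2-SVP in the gas phase, and a barrier is counted from the reactant at its lowest located minimum. In the calculation, this step faces a 44.2 kcal/mol barrier in electronic energy above the reactant at its lowest located minimum at ωB97M-V/def2-TZVP//B3LYP-D3(BJ)/def2-SVP in the gas phase.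

Every barrier from here on belongs to that same saddle point, so let us walk through the kinds of energy one at a time. What stands there once zero-point energy enters? Here the step shows a 42.0 kcal/mol barrier in electronic energy with zero-point energy above the reactant at its lowest located minimum at ωB97M-V/def2-TZVP//B3LYP-D3(BJ)/def2-SVP in the gas phase. And with the thermal terms of enthalpy? The same saddle point carries a 42.0 kcal/mol barrier in enthalpy above the reactant at its lowest located minimum at ωB97M-V/def2-TZVP//B3LYP-D3(BJ)/def2-SVP in the gas phase.

Free energy comes next, where you meet a 42.4 kcal/mol barrier in free energy (harmonic, 1 atm) above the reactant at its lowest located minimum at ωB97M-V/def2-TZVP//B3LYP-D3(BJ)/def2-SVP in the gas phase. A different treatment of the low modes brings a 42.2 kcal/mol barrier in free energy (low modes after Grimme, 1 atm) above the reactant at its lowest located minimum at ωB97M-V/def2-TZVP//B3LYP-D3(BJ)/def2-SVP in the gas phase.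

One choice remains, the standard state. The standard state is the agreed reference, a fixed concentration for a dissolved species, to which a free energy is referred. With the reference placed on a concentration, the harmonic treatment yields a 42.4 kcal/mol barrier in free energy (harmonic, 1 M) above the reactant at its lowest located minimum at ωB97M-V/def2-TZVP//B3LYP-D3(BJ)/def2-SVP in the gas phase. The treatment of the low modes, on that same reference, yields a 42.2 kcal/mol barrier in free energy (low modes after Grimme, 1 M) above the reactant at its lowest located minimum at ωB97M-V/def2-TZVP//B3LYP-D3(BJ)/def2-SVP in the gas phase.

Where does the step lead? The step has a 0.0 kcal/mol reaction energy in electronic energy between the minima at the two ends of the path at ωB97M-V/def2-TZVP//B3LYP-D3(BJ)/def2-SVP in the gas phase. It also has a -0.5 kcal/mol reaction energy in electronic energy between the minima at the two ends of the path at B3LYP-D3(BJ)/def2-SVP in the gas phase.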